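Here is your step: `FC(F)(F)[C:1]#[C:4][CH2:2][B:8]1OCCO1.C1CC1[CH:3]=[O:6]>>FC(F)(F)[C:1](=[C:4]=[CH2:2])[C@@H:3](C1CC1)[O:6][B:8]1OCCO1`. What has to happen? C1-C3 forms, B8-O6 forms, and C2-B8 breaks. Now read the rest off the drawing with me. C1 carries the trifluoromethyl group and is triply bonded to C4. C4 is joined to the methylene carbon C2, and C2 is bonded to the boron atom B8, which stands in a ring of five with two oxygens. In the other molecule, C3 is the carbonyl carbon, it bears a cyclopropyl group, and O6 is its oxygen.

What becomes of the remaining bonds? C4-C2 rises to a double bond. O6-C3 drops to a single bond. C1-C4 is a triple bond on the left and a double bond on the right. So the product has C1, C4 and C2 in a chain of two double bonds, with C3 bonded to C1 and O6 bonded to boron. The step drawn here, read from left to right, is a propargylboration of an aldehyde, in which the far end of the triple bond takes the carbonyl carbon over a ring of six.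

Where does the geometry come from? The saddle point and the minima on both sides were optimised at B3LYP-D3(BJ)/def2-SVP in the gas phase. The other two levels you meet here, ωB97M-V/def2-TZVP and ωB97X-D/6-311+G(d,p), are single points on those geometries. Two questions are open. What does each of those levels do to the barrier? And how high is the barrier at each of the three?

Barriers are counted from the complex of the two partners; unless something else is named they are given in electronic energy, in the gas phase, at B3LYP-D3(BJ)/def2-SVP. Take the shifts one level at a time. For the level named second, in electronic energy in the gas phase, the change from B3LYP-D3(BJ)/def2-SVP to ωB97M-V/def2-TZVP//B3LYP-D3(BJ)/def2-SVP raises the barrier, counted from the complex of the two partners, by 2.2 kcal/mol. For the level named third, in electronic energy in the gas phase, the change from B3LYP-D3(BJ)/def2-SVP to ωB97X-D/6-311+G(d,p)//B3LYP-D3(BJ)/def2-SVP raises the barrier, counted from the complex of the two partners, by 4.9 kcal/mol.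

And the barriers themselves? The barrier in electronic energy above the complex of the two partners in the gas phase, always with the saddle point and the minima on both sides as optimised at B3LYP-D3(BJ)/def2-SVP, comes to 12.2 kcal/mol at B3LYP-D3(BJ)/def2-SVP, 14.4 kcal/mol at ωB97M-V/def2-TZVP and 17.1 kcal/mol at ωB97X-D/6-311+G(d,p).

What about the two ends of the path? The step carries a -31.5 kcal/mol reaction energy in electronic energy between the minima at the two ends of the path at B3LYP-D3(BJ)/def2-SVP in the gas phase. Next stands a -31.9 kcal/mol reaction energy in electronic energy between the minima at the two ends of the path at ωB97M-V/def2-TZVP//B3LYP-D3(BJ)/def2-SVP in the gas phase. The third entry for you is a -29.5 kcal/mol reaction energy in electronic energy between the minima at the two ends of the path at ωB97X-D/6-311+G(d,p)//B3LYP-D3(BJ)/def2-SVP in the gas phase.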